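Groups first, straight off the drawing. In `O=C(C(F)(F)F)[C:2]#[N+:9][S-:3]`, C2 carries a trifluoroacetyl group, a carbonyl carbon that bears a trifluoromethyl group. In `CC[C:1](C1CC1)=[O:8]`, the carbonyl carbon C1 carries an ethyl group and a cyclopropyl ring. The whole step as drawn is `O=C(C(F)(F)F)[C:2]#[N+:9][S-:3].CC[C:1](C1CC1)=[O:8]>>CC[C@:1]1(C2CC2)[S:3][N:9]=[C:2](C(=O)C(F)(F)F)[O:8]1`.

As drawn, from left to right, this step is a 1,3-dipolar cycloaddition of a nitrile sulfide to a carbonyl group.

The nitrile sulfide offers a chain of three atoms, running C2, N9, S3. C2 is triple-bonded to N9, N9 carries the formal positive charge, and the terminal S3 carries the formal negative charge. S3 is bonded to N9 alone, and N9 has no substituent of its own. The only other neighbour of C2 is the trifluoroacetyl carbon, and neither its oxygen nor its trifluoromethyl group is part of any bond that changes.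

The ketone offers two atoms, C1 and O8, joined by a double bond. O8 has no other neighbour. Both substituents on C1, the ethyl group and the cyclopropyl ring, are attached through carbon.

Two bonds form: C2-O8 and S3-C1. The oxygen of the ketone therefore ends up on the carbon end of the chain, and the sulfur end ends up on the carbonyl carbon. O8-C1 drops to a single bond. C2-N9, triple as drawn in the nitrile sulfide, is a double bond in the product. The formal charges on N9 and S3 are gone.

New in the product is a five-membered ring, running C1, S3, N9, C2, O8, and C1 is now a stereocentre bearing S3, O8, the ethyl group and the cyclopropyl ring.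

Both barriers are electronic energies in the gas phase, counted from the separated molecules, on geometries from B3LYP-D3(BJ)/def2-SVP. -2.7 kcal/mol: by so much this step's barrier moves from M06-2X/def2-TZVP, 9.2 kcal/mol, to ωB97M-V/def2-TZVP, 6.5 kcal/mol. The class's own record, 35 steps computed alike: a median move of -1.9 kcal/mol, eight of ten from -2.6 kcal/mol to -1.4 kcal/mol: this step lies under the lower end of that span. A next step of this class computed alike: its barrier at M06-2X/def2-TZVP plus the class's median, give or take 0.7 kcal/mol, is what to expect at ωB97M-V/def2-TZVP: it held in eight of ten or more of these steps. For this step the sum is 7.3 kcal/mol and the barrier at ωB97M-V/def2-TZVP 6.5 kcal/mol: 0.8 kcal/mol apart, outside the allowance; without the median added the miss is 2.7 kcal/mol; this step is itself among the 35 steps counted.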